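Here is the first ring on the board: `C=[C:2]1[O:6][C:7](=O)[C@@:9]1(C)C(=O)C(F)(F)F`. The ring has four atoms. C2 carries the methylene end, C7 carries the ring carbonyl, O6 links C2 to C7, and C9 carries a methyl group and the trifluoroacetyl group. The second ring is `C=[C:2]1[O:6][C:7](=O)[C@:9]1(C)c1ccccn1`, the same ring with a 2-pyridyl group on C9 in place of the trifluoroacetyl group. The step as drawn for the first ring is `C=[C:2]1[O:6][C:7](=O)[C@@:9]1(C)C(=O)C(F)(F)F>>C=[C:2]=[O:6].C[C:9](C(=O)C(F)(F)F)=[C:7]=O`. C9-C2 breaks and C7-O6 breaks, C9-C7 rises to a double bond and O6-C2 rises to a double bond, and the ring falls apart into two ketenes. The group that varies stands directly on C9, an atom that loses one bond.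

The forecaster reasoned that C9-C2 would lengthen first and leave charge on C9. It expected the trifluoroacetyl carbonyl to spread that charge, with the trifluoromethyl group pulling further on the carbonyl. The forecaster thought that the 2-pyridyl ring would also take up the charge, but that it would have to twist to stay conjugated. The forecaster expected an acyl ketene on the product side to gain more than an aryl ketene. It expected the trifluoroacetyl member to have the lower barrier and guessed a size for the gap.

Energies are given in electronic energy at ωB97M-V/def2-TZVP//B3LYP-D3(BJ)/def2-SVP in the gas phase, unless something else is named, and a barrier is counted from the reactant at its lowest located minimum. On the order of the two barriers, the blind forecast that the trifluoroacetyl member would have the lower barrier holds: the barrier in electronic energy above the reactant at its lowest located minimum at ωB97M-V/def2-TZVP//B3LYP-D3(BJ)/def2-SVP in the gas phase for the 2-pyridyl member, 50.2 kcal/mol, is higher than that for the trifluoroacetyl member, 49.0 kcal/mol. The blind forecast of 3.0 kcal/mol for the gap by which the trifluoroacetyl member would lie below the other, both barriers taken in electronic energy above the reactant at its lowest located minimum at ωB97M-V/def2-TZVP//B3LYP-D3(BJ)/def2-SVP in the gas phase, came out 1.8 kcal/mol too large, which counts as a hit. For the one change on C9, the barrier in electronic energy above the reactant at its lowest located minimum at ωB97M-V/def2-TZVP//B3LYP-D3(BJ)/def2-SVP in the gas phase of the trifluoroacetyl member lies 1.2 kcal/mol below that of the 2-pyridyl member.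

Now we go to the saddle point of each member and take the breaking bonds one at a time. The group stands on C9, and we start with the bond that C9 loses. The bond orders are of Wiberg's kind, in the IAO basis, at B3LYP-D3(BJ)/def2-SVP. In the optimised structures, C9-C2 at the transition state of the trifluoroacetyl member, 1.84 Å, is longer than that bond at the transition state of the 2-pyridyl member, 1.75 Å. In bond order, the share of its change in bond order that C9-C2 has made at the transition state of the trifluoroacetyl member, 47%, is larger than that at the transition state of the 2-pyridyl member, 37%. Across the ring we turn to C7-O6, the other breaking bond, where C7-O6 at the transition state of the 2-pyridyl member, 2.34 Å, is longer than that bond at the transition state of the trifluoroacetyl member, 2.20 Å. In bond order at that same bond, the share of its change in bond order that C7-O6 has made at the transition state of the 2-pyridyl member, 87%, and that at the transition state of the trifluoroacetyl member, 84%, are about the same. We then set the two bonds side by side within each member: at the transition state of the trifluoroacetyl member, C7-O6 is further along than C9-C2, and at the transition state of the 2-pyridyl member, C9-C2 is less advanced than C7-O6. The forecaster's guess that C9-C2 would lengthen first does not hold in either member. As for the place on the path, the transition state is late in both members.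

Where does the step end? The reaction energy in electronic energy between the separate, relaxed molecules of the two sides at ωB97M-V/def2-TZVP//B3LYP-D3(BJ)/def2-SVP in the gas phase for the 2-pyridyl member, 26.1 kcal/mol, is higher than that for the trifluoroacetyl member, 17.9 kcal/mol.

And the C7-O6 distance at the transition state, does it go along with the barrier here?

In this pair the lower barrier in electronic energy above the reactant at its lowest located minimum at ωB97M-V/def2-TZVP//B3LYP-D3(BJ)/def2-SVP in the gas phase goes with the shorter C7-O6 distance at the transition state.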